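`C[C@@H](c1ccc(Br)cc1)[CH:2]=[O+:3][BH-:4](C)C`

C2 carries one hydrogen and stands next to a stereocentre, a carbon that bears a methyl group, a hydrogen and a para-bromophenyl ring. C2 is drawn double-bonded to O3, and O3 has a formal positive charge. On the other side of O3 stands B4, which has a formal negative charge and holds two methyl groups and H4. The atoms C2, O3 and B4 thus form a chain, with H4 bonded to the boron at one end of it.

The whole change is `C[C@@H](c1ccc(Br)cc1)[CH:2]=[O+:3][BH-:4](C)C>>C[C@@H](c1ccc(Br)cc1)[CH2:2][O:3][B:4](C)C`. As drawn, from left to right, this step is a hydride shift from boron to carbon in the Lewis adduct of a borane and a carbonyl compound.

Comparing the two sides, H4 moves from B4 to C2: H4-C2 forms and B4-H4 breaks. C2-O3 drops to a single bond. The bond B4-O3 is drawn single on both sides. On the right, C2 carries two hydrogens, B4 has three bonds in place of four, and neither O3 nor B4 bears a formal charge. The net formal charge is zero on each side. The stereocentre, the methyl groups on boron and the bromophenyl ring are drawn unchanged, and the bromine stays para to the chain. One hydrogen moves in this step, and no carbon-carbon bond is made or lost.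

From here on, energies are given in electronic energy at B3LYP-D3(BJ)/def2-SVP in the gas phase, unless something else is named, and a barrier is counted from the minimum at the reactant end of the path. In the same way, bond orders are Wiberg bond orders in the IAO basis.

Where on the path does the transition state lie? In the calculation, the transition state lies at 20% of the stretch of the path in which the bonds change.

How far have the bond changes come at that saddle point? Judged by how far the bond changes have come, the transition state is early.

What are the distances from H4 to C2 and to B4 there? At 20% of the stretch of the path in which the bonds change the electronic energy at B3LYP-D3(BJ)/def2-SVP in the gas phase is 10.6 kcal/mol above the minimum at the reactant end of the path, with H4-C2 at 1.93 Å (bond order 0.10), B4-H4 at 1.26 Å (0.80).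

How high is the barrier of this step? The calculation gives a barrier in electronic energy above the minimum at the reactant end of the path at B3LYP-D3(BJ)/def2-SVP in the gas phase that comes to 10.6 kcal/mol. Beside it stands a barrier in electronic energy above the minimum at the reactant end of the path at ωB97M-V/def2-TZVP//B3LYP-D3(BJ)/def2-SVP in the gas phase that comes to 10.1 kcal/mol.

What shape does the path take? The path has a single stage.

Look again at H4, held between C2 and B4. At 52% of the stretch of the path in which the bonds change the electronic energy at B3LYP-D3(BJ)/def2-SVP in the gas phase is 0.2 kcal/mol below the minimum at the reactant end of the path, with H4-C2 at 1.38 Å (bond order 0.48), B4-H4 at 1.40 Å (0.40). The point at 52% of that stretch is not the path's end: its energy stands 48.6 kcal/mol above the minimum at the product end of the path. The step has a reaction energy in electronic energy between the minima at the two ends of the path at B3LYP-D3(BJ)/def2-SVP in the gas phase that comes to -48.8 kcal/mol.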